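Which bonds change in this ring, and how firm is the barrier of this step from one calculation to another?

Read the groups off the reaction as drawn: `C[Si:7](C)(C)[C@H:6]1[CH:8]=[CH:9][CH:5]=[C:2]1[N+](=O)[O-]>>C[Si:7](C)(C)[C@@:2]1([N+](=O)[O-])[CH:6]=[CH:8][CH:9]=[CH:5]1`. In the reactant, C6 is the one saturated ring carbon: it bears a hydrogen and the trimethylsilyl group, attached through Si7. Its ring neighbour C2 bears the nitro group and shares a double bond with C5. The other ring double bond joins C8 and C9. The ring has five carbon atoms, in the order C6, C8, C9, C5, C2. C5, C8 and C9 each bear one hydrogen on both sides of the arrow.

As drawn, from left to right, this step is a [1,5]-sigmatropic shift of a silyl group around a cyclopentadiene ring.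

Set the two sides next to each other and start at silicon. Si7-C6 breaks and Si7-C2 forms, so the silicon passes from the carbon with the hydrogen to the neighbouring carbon with the nitro group. The three methyl groups stay on Si7 throughout. The ring bonds answer to that change. C2 takes on the silicon, and C2-C5 drops to a single bond. C6 gives up the silicon, and C6-C8 rises to a double bond. Further round the ring, C5-C9 rises to a double bond and C9-C8 drops to a single bond. In the product, C2 is the saturated ring carbon and bears the trimethylsilyl group and the nitro group on the one atom, while C6 bears a hydrogen.

Geometries from B3LYP-D3(BJ)/def2-SVP; on them electronic energies in the gas phase, barriers from the reactant at its lowest located minimum. From B3LYP-D3(BJ)/def2-SVP to ωB97M-V/def2-TZVP this step's barrier goes from 15.8 kcal/mol to 14.2 kcal/mol: by -1.6 kcal/mol. The class's own record, 212 steps computed alike: a median move of -1.7 kcal/mol, eight of ten from -2.6 kcal/mol to -1.3 kcal/mol: this step lies inside that span. Add the class's median to a barrier at B3LYP-D3(BJ)/def2-SVP: in eight of ten or more of these steps the sum lay within 0.9 kcal/mol of the barrier at ωB97M-V/def2-TZVP; on a next step of the class allow for as much. Tried on this step: 14.1 kcal/mol expected, 14.2 kcal/mol found at ωB97M-V/def2-TZVP: off by 0.1 kcal/mol, inside the allowance.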